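Let us put the step on the board and read it slowly: `C[C@H:3]1[C:1](Br)=[CH:4][CH2:8][S:2]1(=O)=O>>C/[CH:3]=[C:1](\Br)[CH:4]=[CH2:8].O=[S:2]=O`. The ring as drawn has five members, four carbons and one sulfur. C3 carries a methyl group and a hydrogen, and it is bonded to S2 on one side and to C1 on the other. C1 carries the bromine and is joined to C4 by the ring's double bond. C4 bears a hydrogen, and next to it stands C8, a methylene group, which closes the ring back to S2. S2 itself bears two oxygens, each drawn with a double bond. So the sulfur is flanked by two different carbons, one with a methyl group on it and one with two hydrogens, and the bromine sits on the ring carbon next to the methyl-bearing one.

Now we compare the two sides of the arrow. C3-S2 breaks and C8-S2 breaks, so two bonds are lost and the sulfur leaves with both its oxygens as a separate molecule. C3-C1 rises to a double bond, C4-C8 rises to a double bond, and C1-C4 drops to a single bond. The open chain on the right has four carbons in a row, with the methyl group on C3 and the bromine on C1.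

As drawn, from left to right, this step is a cheletropic loss of sulfur dioxide from a 3-sulfolene to a diene.

Several things are open for us. Where along the path does the transition state lie? How high is it? Do C3-S2 and C8-S2 change together, or one after the other? We begin by agreeing on how the numbers are counted: barriers are counted from the minimum at the reactant end of the path; unless something else is named they are given in electronic energy, in the gas phase, at B3LYP-D3(BJ)/def2-SVP. Bond orders are Wiberg bond orders in the IAO basis.

Now we walk along the path from the ring end and keep our eyes on the two bonds to sulfur. Where do we meet the saddle point? The transition state comes at 47% of the stretch of the path in which the bonds change. Judged by how far the bond changes have come, the transition state is central. At that spot we look at how long each bond to sulfur has become and what bond order each keeps: at 47% of the stretch of the path in which the bonds change the electronic energy at B3LYP-D3(BJ)/def2-SVP in the gas phase is 19.4 kcal/mol above the minimum at the reactant end of the path, with C3-S2 at 2.20 Å (bond order 0.40), C8-S2 at 2.41 Å (0.30).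

How high is that saddle point, counted as a barrier? The climb comes out as a 19.4 kcal/mol barrier in electronic energy above the minimum at the reactant end of the path at B3LYP-D3(BJ)/def2-SVP in the gas phase. Right beside it stands a 32.9 kcal/mol barrier in electronic energy above the minimum at the reactant end of the path at ωB97M-V/def2-TZVP//B3LYP-D3(BJ)/def2-SVP in the gas phase.

Then the question of order. We take each bond to sulfur in turn and ask where on the stretch it passes the middle of its change. C3-S2 reaches half of its change at 49% of the stretch of the path in which the bonds change, and C8-S2 reaches half of its change at 40% of that stretch. How many stages does the path have? The path has a single stage.

Past the saddle point we stay with the same two bonds, and with the distance from S2 to each carbon. At 97% of the stretch of the path in which the bonds change the electronic energy at B3LYP-D3(BJ)/def2-SVP in the gas phase is 7.4 kcal/mol above the minimum at the reactant end of the path, with C3-S2 at 2.70 Å (bond order 0.09), C8-S2 at 3.01 Å (0.03). The point at 97% of that stretch is not the path's end: its energy stands 6.8 kcal/mol above the minimum at the product end of the path. The calculation gives a reaction energy of 0.6 kcal/mol in electronic energy between the minima at the two ends of the path at B3LYP-D3(BJ)/def2-SVP in the gas phase. This step's reaction energy is better taken from ωB97M-V/def2-TZVP, which on the same geometries gives +13.3 kcal/mol.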